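The forecaster could see two drawings, the list of bonds that change, and the method to be used; it saw no geometry and no energy. The reactant is `N[C:3](=O)[O:9][C@@:2]1(O)O[CH2:4]1`, the product `N[C:3](=O)[CH2:4]O[C:2](O)=[O:9]`.

Reading the reactant as drawn: C2 is one corner of a three-membered ring whose other members are an oxygen and the methylene carbon C4. C2 also carries a hydroxyl group and O9, and O9 is bonded to C3, the carbonyl carbon that bears the amino group. In the product C3 is bonded to C4. The bond C4-C3 forms, C2-C4 breaks, C3-O9 breaks, and C2-O9 rises to a double bond. The four atoms C3, O9, C2 and C4 make up a four-membered ring at the transition state.

The forecaster reasoned that opening the small ring and turning C2 into a carbonyl carbon should place the product below the reactant. It thought that the amino group on C3 would steady positive character there, and that the oxygens on C2 would do the same for C2. It reasoned that this polarisation should bring the barrier down against an all-carbon shift, but that a four-centre shift would remain costly. It expected C2-C4 to be stretched at the saddle point, and it expected C4-C3 to be rather long there. The forecaster judged breaking and forming to be comparably advanced, and it reasoned that the cyclic geometry would offset the energy release, so that the transition state should be central.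

Now the geometry. The saddle point shows C4-C3 at 2.12 Å and C2-C4 at 1.78 Å and C3-O9 at 1.75 Å at the transition state. Setting two of these side by side, C2-C4 at the transition state, 1.78 Å, is shorter than C4-C3, 2.12 Å.

A word on definitions: the bond orders are of Wiberg's kind, in the IAO basis and the charges are IAO charges, at B3LYP-D3(BJ)/def2-SVP on the data set's geometries. The calculation gives a bond order of 0.33 for C4-C3 at the transition state, a bond order of 0.40 for C2-C4 and a bond order of 0.43 for C3-O9. For the bond that goes to the carbonyl it gives a bond order of 1.17 for C2-O9. On how much each bond has changed: C4-C3 has made 35% of its change in bond order, and C2-C4 has made 57% of its change in bond order. For the third bond, C3-O9 has made 58% of its change in bond order. By this measure breaking runs ahead of forming, whereas the forecaster had judged the two comparably advanced. Over the set, on average the three forming and breaking bonds stand at 50% of their change in bond order. The charges the calculation puts on the migrating carbon's two neighbours are -0.23 e on C4 and -0.52 e on O9.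

Next the energies, with the convention stated beforehand: unless something else is named, an energy here is an electronic energy at B3LYP-D3/TZVP in the gas phase, and a barrier is counted from the reactant as the data set optimised it on its own. Bond orders and charges are ours, at B3LYP-D3(BJ)/def2-SVP on the geometries of the RGD1 data set; the energies are that set's own, at B3LYP-D3/TZVP; the set assigned the saddle point to this reaction with a trained classifier, and it reports no path followed from it at a DFT level. The calculation gives a barrier of 65.4 kcal/mol in electronic energy at B3LYP-D3/TZVP in the gas phase (above the reactant as the data set optimised it on its own). Between the two sides it gives a reaction energy in electronic energy at B3LYP-D3/TZVP in the gas phase (between the molecules of the two sides, each as the data set optimised it on its own) that comes to -35.1 kcal/mol. The way back has a reverse barrier of 100.4 kcal/mol in electronic energy at B3LYP-D3/TZVP in the gas phase (above the product as the data set optimised it on its own).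

The verdicts, item by item. On the new carbon-carbon bond: the blind forecast of 2.10 Å for C4-C3 at the transition state was 0.02 Å too short, which counts as a hit. On the ring bond: the forecast of 2.00 Å for C2-C4 was 0.22 Å too long. On the position of the saddle point: the blind forecast that the transition state would be central holds: the saddle point is central. On the height: the blind forecast of 48.0 kcal/mol for the barrier in electronic energy at B3LYP-D3/TZVP in the gas phase (above the reactant as the data set optimised it on its own) was 17.4 kcal/mol too low.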